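How high is the barrier of this step, if one saddle point can be quoted as several different numbers?

Start with the drawing: `C/[CH:2]=[CH:6]\[CH:1]=[CH2:9].N#Cc1cccc([CH:3]=[O:8])c1>>C[C@@H:2]1[CH:6]=[CH:1][CH2:9][C@@H:3](c2cccc(C#N)c2)[O:8]1`. On the left stands the diene `C/[CH:2]=[CH:6]\[CH:1]=[CH2:9]`, where C2 carries a methyl group and C9 is a bare methylene end. Its partner is the aldehyde `N#Cc1cccc([CH:3]=[O:8])c1`, where C3 carries a hydrogen and a benzene ring with a cyano group in the meta position, and O8 is the carbonyl oxygen. Two bonds form, C9-C3 and C2-O8, and a ring of six atoms closes with O8 in it. In the drawn product C3-O8, C9-C1 and C6-C2 are single bonds, and C1-C6 is a double bond. The step drawn here, read from left to right, is a hetero-Diels-Alder reaction of a diene with a heterodienophile. The transition state here is the endo one.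

Before any number, here is what a forecaster expected from the structures. The forecaster reasoned that the methyl group would press toward a hydrogen on C9 in the reactive shape of the diene, and that this cost would carry into the transition state. It expected the cyano group to make C3 more electrophilic, but it judged a carbonyl without a catalyst to be a poor partner for a neutral diene. For the reaction energy, the forecaster reasoned that two pi bonds would be traded for two sigma bonds. It expected the new carbon-oxygen single bond to repay only part of the lost carbonyl pi bond.

Now the numbers. Here the level is ωB97M-V/def2-TZVP//B3LYP-D3(BJ)/def2-SVP in the gas phase, energies are told in electronic energy and a barrier is measured from the separated molecules, save where something else is named. The calculation gives a barrier of 26.7 kcal/mol above the separated molecules, in electronic energy at ωB97M-V/def2-TZVP//B3LYP-D3(BJ)/def2-SVP in the gas phase. The blind forecast of 29.0 kcal/mol for the barrier in electronic energy above the separated molecules at ωB97M-V/def2-TZVP//B3LYP-D3(BJ)/def2-SVP in the gas phase was 2.3 kcal/mol too high.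

Each further kind of energy names the same saddle point. Zero-point energy comes first, with a barrier of 28.5 kcal/mol above the separated molecules, in electronic energy with zero-point energy at ωB97M-V/def2-TZVP//B3LYP-D3(BJ)/def2-SVP in the gas phase. Enthalpy comes next, at a barrier of 27.6 kcal/mol above the separated molecules, in enthalpy at ωB97M-V/def2-TZVP//B3LYP-D3(BJ)/def2-SVP in the gas phase. Free energy then brings a barrier of 42.1 kcal/mol above the separated molecules, in free energy (harmonic, 1 atm) at ωB97M-V/def2-TZVP//B3LYP-D3(BJ)/def2-SVP in the gas phase. The treatment of low modes comes after that, with a barrier of 43.0 kcal/mol above the separated molecules, in free energy (low modes after Grimme, 1 atm) at ωB97M-V/def2-TZVP//B3LYP-D3(BJ)/def2-SVP in the gas phase.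

The standard state of a free energy says at what concentration each species is counted, and for dissolved molecules that is the unit molar concentration. On that standard state the saddle point stands at a barrier of 40.2 kcal/mol above the separated molecules, in free energy (harmonic, 1 M) at ωB97M-V/def2-TZVP//B3LYP-D3(BJ)/def2-SVP in the gas phase. Its companion value is a barrier of 41.1 kcal/mol above the separated molecules, in free energy (low modes after Grimme, 1 M) at ωB97M-V/def2-TZVP//B3LYP-D3(BJ)/def2-SVP in the gas phase.

The step ends in the product ring. The path closes with a reaction energy that comes to -24.0 kcal/mol between the minima at the two ends of the path, in electronic energy at ωB97M-V/def2-TZVP//B3LYP-D3(BJ)/def2-SVP in the gas phase. The optimisation method gives a reaction energy that comes to -20.0 kcal/mol between the minima at the two ends of the path, in electronic energy at B3LYP-D3(BJ)/def2-SVP in the gas phase. The separated molecules give a reaction energy that comes to -27.2 kcal/mol between the separate, relaxed molecules of the two sides, in electronic energy at ωB97M-V/def2-TZVP//B3LYP-D3(BJ)/def2-SVP in the gas phase. The blind forecast of -17.0 kcal/mol for the reaction energy in electronic energy between the separate, relaxed molecules of the two sides at ωB97M-V/def2-TZVP//B3LYP-D3(BJ)/def2-SVP in the gas phase was 10.2 kcal/mol too high.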